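A: In `C[C:4]1=[CH:8][CH2:6][S:7](=O)(=O)[C@H:3]1C>>C/[C:4]([CH:8]=[CH2:6])=[CH:3]/C.O=[S:7]=O`, C6-S7 and C3-S7 break. C6-C8 rises to a double bond, C4-C3 rises to a double bond, and C8-C4 drops to a single bond.

B: What does the ring hold at the start?

A: Five atoms as drawn: C3, C4, C8, C6 and S7. Sulfur carries two oxygens, and a methyl group stands on each of C3 and C4.

B: And what remains once sulfur leaves with its two oxygens?

A: The four carbons C3, C4, C8 and C6 stay linked in that sequence, and both methyl groups stay in place.

A: The step drawn here, read from left to right, is a cheletropic loss of sulfur dioxide from a 3-sulfolene to a diene.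

B: Where do the structures come from?

A: The saddle point and the minima on both sides were optimised at B3LYP-D3(BJ)/def2-SVP. Every other level is a single point on those geometries.

B: Two things stay open, then. What does each of the other levels do to the barrier? And how high is the barrier at each?

A: Energies are given in electronic energy at B3LYP-D3(BJ)/def2-SVP in the gas phase, unless something else is named, and a barrier is counted from the reactant at its lowest located minimum.

B: Start with the same functional on another basis set.

A: In electronic energy in the gas phase, the change from B3LYP-D3(BJ)/def2-SVP to B3LYP-D3(BJ)/def2-TZVP//B3LYP-D3(BJ)/def2-SVP raises the barrier, counted from the reactant at its lowest located minimum, by 5.4 kcal/mol.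

B: Next, a second functional.

A: In electronic energy in the gas phase, the change from B3LYP-D3(BJ)/def2-SVP to M06-2X/6-311+G(d,p)//B3LYP-D3(BJ)/def2-SVP raises the barrier, counted from the reactant at its lowest located minimum, by 9.1 kcal/mol.

B: Keep that functional and change the basis set.

A: In electronic energy in the gas phase, the change from B3LYP-D3(BJ)/def2-SVP to M06-2X/def2-TZVP//B3LYP-D3(BJ)/def2-SVP raises the barrier, counted from the reactant at its lowest located minimum, by 12.7 kcal/mol.

B: Now a third functional, on the basis set of the geometry's own level.

A: In electronic energy in the gas phase, the change from B3LYP-D3(BJ)/def2-SVP to PBE0-D3(BJ)/def2-SVP//B3LYP-D3(BJ)/def2-SVP raises the barrier, counted from the reactant at its lowest located minimum, by 7.6 kcal/mol.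

B: That leaves the third functional on the other basis set.

A: In electronic energy in the gas phase, the change from B3LYP-D3(BJ)/def2-SVP to PBE0-D3(BJ)/def2-TZVP//B3LYP-D3(BJ)/def2-SVP raises the barrier, counted from the reactant at its lowest located minimum, by 13.2 kcal/mol.

B: Now the barriers themselves, in that sequence of levels, with the geometry's own level at the head.

A: Keeping the structures of the saddle point and of the minima on both sides as B3LYP-D3(BJ)/def2-SVP gave them, the barrier in electronic energy above the reactant at its lowest located minimum in the gas phase is 23.7 kcal/mol at B3LYP-D3(BJ)/def2-SVP, 29.2 kcal/mol at B3LYP-D3(BJ)/def2-TZVP, 32.8 kcal/mol at M06-2X/6-311+G(d,p), 36.4 kcal/mol at M06-2X/def2-TZVP, 31.4 kcal/mol at PBE0-D3(BJ)/def2-SVP and 36.9 kcal/mol at PBE0-D3(BJ)/def2-TZVP.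

B: Now the reaction energies, with the levels in the same sequence. What lies between the sulfolene on one side and the diene with sulfur dioxide on the other?

A: The step carries a reaction energy in electronic energy between the separate, relaxed molecules of the two sides at B3LYP-D3(BJ)/def2-SVP in the gas phase that comes to 10.6 kcal/mol. Next comes a reaction energy in electronic energy between the separate, relaxed molecules of the two sides at B3LYP-D3(BJ)/def2-TZVP//B3LYP-D3(BJ)/def2-SVP in the gas phase that comes to 14.8 kcal/mol. The calculation then gives a reaction energy in electronic energy between the separate, relaxed molecules of the two sides at M06-2X/6-311+G(d,p)//B3LYP-D3(BJ)/def2-SVP in the gas phase that comes to 16.6 kcal/mol. Beside it stands a reaction energy in electronic energy between the separate, relaxed molecules of the two sides at M06-2X/def2-TZVP//B3LYP-D3(BJ)/def2-SVP in the gas phase that comes to 19.0 kcal/mol. Then there is a reaction energy in electronic energy between the separate, relaxed molecules of the two sides at PBE0-D3(BJ)/def2-SVP//B3LYP-D3(BJ)/def2-SVP in the gas phase that comes to 21.9 kcal/mol. The series closes with a reaction energy in electronic energy between the separate, relaxed molecules of the two sides at PBE0-D3(BJ)/def2-TZVP//B3LYP-D3(BJ)/def2-SVP in the gas phase that comes to 26.6 kcal/mol.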